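Start with the drawing: `N#Cc1ccc([N:3]=[N+:5]=[N-:2])cc1.c1cc([C:8]#[CH:1])co1>>N#Cc1ccc(-[n:3]2[n:5][n:2][cH:1][c:8]2-c2ccoc2)cc1`.

On the left, N3 is the azide nitrogen that carries the benzene ring, and that ring bears a cyano group at the position opposite. N2 is the terminal nitrogen of the azide, and N5 stands between N3 and N2. In the alkyne, C8 carries the furan ring, joined through a ring carbon, and C1 carries a hydrogen. C8-C1 is drawn as a triple bond on the left and sits inside the new ring on the right.

Which bonds does the drawing ask for? Two bonds form, N3-C8 and N2-C1, and C1 still carries its hydrogen on the right. The product holds a five-membered ring of three nitrogens and two carbons, and the benzene ring and the furan ring stand on neighbouring atoms of that ring.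

The step drawn here, read from left to right, is a 1,3-dipolar cycloaddition of an azide to an alkyne.

How high is the saddle point between these two molecules, and is there one figure for it? A number needs a convention. Here the level is ωB97M-V/def2-TZVP//B3LYP-D3(BJ)/def2-SVP in the gas phase, energies are told in electronic energy and a barrier is measured from the separated molecules, save where something else is named. The azide and the alkyne face a barrier that comes to 18.6 kcal/mol above the separated molecules, in electronic energy at ωB97M-V/def2-TZVP//B3LYP-D3(BJ)/def2-SVP in the gas phase.

What happens to that figure when the structures stay as they are and the method of the energy is exchanged? Keeping the structures of the saddle point and of the minima on both sides as B3LYP-D3(BJ)/def2-SVP gave them, the barrier in electronic energy above the separated molecules in the gas phase is 12.1 kcal/mol at B3LYP-D3(BJ)/def2-SVP, 18.3 kcal/mol at B3LYP/6-31G(d), 9.9 kcal/mol at B3LYP-D3(BJ)/6-31G(d), 14.9 kcal/mol at PBE0-D3(BJ)/def2-TZVP and 18.6 kcal/mol at ωB97M-V/def2-TZVP.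

How far does each alternative stand from the method that supplied the structures? Taking them in turn, with B3LYP-D3(BJ)/def2-SVP as the reference, B3LYP/6-31G(d)//B3LYP-D3(BJ)/def2-SVP gives a barrier, counted from the separated molecules, that is 6.2 kcal/mol higher, in electronic energy in the gas phase. Next in turn, with B3LYP-D3(BJ)/def2-SVP as the reference, B3LYP-D3(BJ)/6-31G(d)//B3LYP-D3(BJ)/def2-SVP gives a barrier, counted from the separated molecules, that is 2.2 kcal/mol lower, in electronic energy in the gas phase. Then, with B3LYP-D3(BJ)/def2-SVP as the reference, PBE0-D3(BJ)/def2-TZVP//B3LYP-D3(BJ)/def2-SVP gives a barrier, counted from the separated molecules, that is 2.8 kcal/mol higher, in electronic energy in the gas phase.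

One question about the barrier remains open: what becomes of it once a continuum surrounds the molecules? Four such treatments are at hand. In the first, the barrier, counted from the separated molecules, rises by 2.3 kcal/mol on the way from the gas phase into a conductor-like polarizable continuum model of acetonitrile, at B3LYP-D3(BJ)/def2-SVP, in electronic energy. In the second, the barrier, counted from the separated molecules, rises by 1.2 kcal/mol on the way from the gas phase into the SMD (solvation model based on density) continuum model of acetonitrile, at B3LYP-D3(BJ)/def2-SVP, in electronic energy. In the third, the barrier, counted from the separated molecules, rises by 1.3 kcal/mol on the way from the gas phase into a conductor-like polarizable continuum model of toluene, at B3LYP-D3(BJ)/def2-SVP, in electronic energy. In the fourth, the barrier, counted from the separated molecules, moves by 0.2 kcal/mol on the way from the gas phase into the SMD (solvation model based on density) continuum model of toluene, at B3LYP-D3(BJ)/def2-SVP, in electronic energy: the two values count as about the same.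

Where does the path end, with the five-membered ring closed? The step has a -59.4 kcal/mol reaction energy between the minima at the two ends of the path, in electronic energy at B3LYP-D3(BJ)/def2-SVP in the gas phase. It also has a -62.0 kcal/mol reaction energy between the minima at the two ends of the path, in electronic energy at ωB97M-V/def2-TZVP//B3LYP-D3(BJ)/def2-SVP in the gas phase.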